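`CCOC(=O)C[C:1](=[O:2])[CH2:8][SiH3:9]`

In the reactant a silyl group with three hydrogens sits on the methylene carbon C8, and C8 is bonded to the ketone carbon C1, which carries the oxygen O2. The other neighbour of C1 is a methylene carbon that leads on to the ethyl ester group. The reaction as drawn is `CCOC(=O)C[C:1](=[O:2])[CH2:8][SiH3:9]>>CCOC(=O)C[C:1]([O:2][SiH3:9])=[CH2:8]`. As drawn, from left to right, this step is a 1,3-shift of a silyl group from carbon to oxygen. On the product side the silyl group stands on O2, and C8 has become a methylene end joined to C1. In the drawing Si9-O2 forms, Si9-C8 breaks, C1-O2 drops to a single bond and C8-C1 rises to a double bond.

From the structures one would expect oxophilic silicon to take a fifth neighbour and to lean toward a lone pair of O2. The forecaster pictured a roughly trigonal bipyramidal silicon with C8 and O2 in the axial positions, a mistaken placement, since both are bonded to C1 and so cannot lie on opposite sides of silicon. The forecaster concluded that Si9-O2 would change ahead of Si9-C8 along the path. A single saddle with no intermediate was expected, and the passage would then run in one stage. The forecaster argued that the strength of the silicon-oxygen bond would place the product below the reactant and the transition state near the middle of the path. The forecaster judged the barrier from the poor angles it expected at silicon and at C1 in a cyclic transition state.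

Barriers are counted from the minimum at the reactant end of the path; unless something else is named they are given in electronic energy, in the gas phase, at B3LYP-D3(BJ)/def2-SVP. By bond order is meant the Wiberg bond order in the IAO basis, by charge the IAO charge. In the calculation, attention stays on Si9 and its two partners O2 and C8: 3% into the stretch of the path in which the bonds change, the electronic energy at B3LYP-D3(BJ)/def2-SVP in the gas phase stands at 9.1 kcal/mol above the minimum at the reactant end of the path; Si9-O2 is 2.47 Å long (bond order 0.08), Si9-C8 is 1.93 Å long (0.85).

Where on the path does the transition state lie? The transition state lies at 58% of the stretch of the path in which the bonds change. The blind forecast that the transition state would be central holds: judged by how far the bond changes have come at the transition state, 54% on average (under 40% early, over 60% late), the transition state is central; the per cent of the stretch says where it lies on the way, which is another measure.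

How high is this saddle? The calculation arrives at a barrier of 27.7 kcal/mol in electronic energy above the minimum at the reactant end of the path at ωB97M-V/def2-TZVP//B3LYP-D3(BJ)/def2-SVP in the gas phase. Along the path itself the climb comes out as a barrier of 32.0 kcal/mol in electronic energy above the minimum at the reactant end of the path at B3LYP-D3(BJ)/def2-SVP in the gas phase. The blind forecast of 33.0 kcal/mol for the barrier in electronic energy above the minimum at the reactant end of the path at B3LYP-D3(BJ)/def2-SVP in the gas phase was 1.0 kcal/mol too high, which counts as a hit.

Do Si9-O2 and Si9-C8 change together or one after the other? Si9-O2 reaches half of its change at 55% of the stretch of the path in which the bonds change, and Si9-C8 reaches half of its change at 56% of that stretch. The blind forecast that Si9-O2 would change before Si9-C8 along the path stays open: the calculation does not settle it. As for the shape of the profile, the forecast that the path would run in one stage holds: along the path the bonds change in one stage.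

Returning to Si9 with O2 and C8, one finds that 96% into the stretch of the path in which the bonds change, the electronic energy at B3LYP-D3(BJ)/def2-SVP in the gas phase stands at 10.8 kcal/mol above the minimum at the reactant end of the path; Si9-O2 is 1.75 Å long (bond order 0.73), Si9-C8 is 2.64 Å long (0.05). At 96% of that stretch the path is not yet at its end: the energy there lies 17.0 kcal/mol above the minimum at the product end of the path. The calculation gives a -6.2 kcal/mol reaction energy in electronic energy between the minima at the two ends of the path at B3LYP-D3(BJ)/def2-SVP in the gas phase.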